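`Cl[C:8]#[N+:7][N-:4]c1ccccc1.Fc1cc(F)cc([C:2]#[CH:6])c1`

Two bonds have to be made in this reaction, C8-C6 and N4-C2: `Cl[C:8]#[N+:7][N-:4]c1ccccc1.Fc1cc(F)cc([C:2]#[CH:6])c1>>Fc1cc(F)cc(-[c:2]2[n:4](-c3ccccc3)[n:7][c:8](Cl)[cH:6]2)c1`. As drawn, no bond has to break outright. Take the two partners one at a time. In `Cl[C:8]#[N+:7][N-:4]c1ccccc1` a carbon, C8, carries the chlorine and is joined by a triple bond to N7, which bears the formal positive charge. N7 is joined in turn to N4, which bears the formal negative charge and the phenyl ring. That gives a chain of three atoms, C8, N7 and N4, and its two ends are the atoms that get the new bonds. In `Fc1cc(F)cc([C:2]#[CH:6])c1` the triple bond runs between C2 and C6. C2 carries the ring with the two fluorines, and C6 carries the hydrogen. The new bonds tie C8 to C6 and N4 to C2, so the chlorine-bearing carbon meets the hydrogen-bearing end of the alkyne, and the phenyl-bearing nitrogen meets the end with the difluorophenyl ring. The result is `Fc1cc(F)cc(-[c:2]2[n:4](-c3ccccc3)[n:7][c:8](Cl)[cH:6]2)c1`, a five-membered ring built from C2, N4, N7, C8 and C6. In that ring the phenyl stays on N4, the chlorine stays on C8, the difluorophenyl ring stays on C2, and C6 keeps its hydrogen. C6-C2, C8-N7 and N7-N4 all remain as links of the ring.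

As drawn, from left to right, this step is a 1,3-dipolar cycloaddition of a nitrile imine to an alkyne.

For anyone planning around this ring, what is open is the height of the climb and the way the two bonds get made. For the numbers, energies are given in electronic energy at B3LYP-D3(BJ)/def2-SVP in the gas phase, unless something else is named, and a barrier is counted from the complex of the two partners. By bond order is meant the Wiberg bond order in the IAO basis, by charge the IAO charge.

Where on the path does the transition state lie? The transition state is reached at 13% of the stretch of the path in which the bonds change. The atoms to look at there are C8 and C6 on one side, N4 and C2 on the other. 13% into the stretch of the path in which the bonds change, the electronic energy at B3LYP-D3(BJ)/def2-SVP in the gas phase stands at 5.8 kcal/mol above the complex of the two partners; C8-C6 is 2.30 Å long (bond order 0.22), N4-C2 is 2.81 Å long (0.09). How high is the climb to that point? The calculation puts the step at a barrier in electronic energy above the complex of the two partners at B3LYP-D3(BJ)/def2-SVP in the gas phase that comes to 5.8 kcal/mol. Beside it stands a barrier in electronic energy above the complex of the two partners at ωB97M-V/def2-TZVP//B3LYP-D3(BJ)/def2-SVP in the gas phase that comes to 9.6 kcal/mol. How far have the two forming bonds come at the transition state? Early or late is judged here by the bond orders: on average the two forming bonds have come 12% of their way at the transition state (early under 40%, late over 60%), which makes it early; the place on the way, in per cent of the stretch, is a second measure.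

Do C8-C6 and N4-C2 change together, or one after the other? Along the path C8-C6 changes before N4-C2. C8-C6 has made half of its change by 35% of the stretch of the path in which the bonds change, and N4-C2 has made half of its change by 68% of that stretch. Along the path the bonds change in one stage.

Now C8-C6 and N4-C2 again, at the close of that stretch. 100% into the stretch of the path in which the bonds change, the electronic energy at B3LYP-D3(BJ)/def2-SVP in the gas phase stands at 81.2 kcal/mol below the complex of the two partners; C8-C6 is 1.44 Å long (bond order 1.24), N4-C2 is 1.42 Å long (1.16). The path goes on beyond the point at 100% of that stretch: the energy there is still 21.3 kcal/mol above the minimum at the product end of the path. For the step as a whole the calculation finds a reaction energy in electronic energy between the minima at the two ends of the path at B3LYP-D3(BJ)/def2-SVP in the gas phase that comes to -102.5 kcal/mol.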